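`CC[N-:8]/[N+:1](C)=[N:6]/C.CO[C:7]#[CH:4]>>CC[N:8]1[N:1](C)[N:6](C)[CH:4]=[C:7]1OC`

`CC[N-:8]/[N+:1](C)=[N:6]/C.C[C:7]#[CH:4]>>CC[N:8]1[N:1](C)[N:6](C)[CH:4]=[C:7]1C`

The two reactions shown share their class: either one, taken from left to right as drawn, is a 1,3-dipolar cycloaddition of an azimine to an alkyne.

The methoxy member and the methyl member start from the same azimine, a chain of three nitrogens, N8, N1 and N6, with an ethyl group on N8 and a methyl group each on N1 and N6. N8 carries a formal negative charge, N1 a formal positive charge, and N1 and N6 are drawn with a double bond between them. Its partner on the left-hand side is a terminal alkyne, with the hydrogen on C4 and the varied group on C7. On the right-hand side of each reaction stands one molecule, a five-membered ring of N8, N1, N6, C4 and C7 with no formal charges. Two bonds are new there: N6-C4 and N8-C7. Nothing is broken outright. N6-N1 drops to a single bond, and C4-C7, a triple bond on the left, is a double bond on the right. The one group that changes is the substituent on C7: a methoxy group, joined through its oxygen, in the methoxy member and a methyl group in the methyl member. On the left-hand side it sits on the alkyne carbon C7, and on the right-hand side on the ring carbon C7, which holds the new bond to N8. On each side, then, it stands directly on an atom whose bonds change.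

Which member has the lower, that is the more negative, reaction energy is said only for differences above 1.0 kcal/mol; gas phase and electronic energy are common to the four reaction energies; the four numbers rest on the structures optimised at B3LYP-D3(BJ)/def2-SVP; one definition serves both members: right-hand side less left-hand side, taken between the separate, relaxed molecules of the two sides.

Taken at B3LYP/def2-SVP, the reaction energy is -55.0 kcal/mol in the methoxy member's case and -45.8 kcal/mol in the methyl member's; the difference comes to 9.2 kcal/mol, and the lower value belongs to the methoxy member.

At B3LYP-D3(BJ)/def2-SVP, -62.6 kcal/mol is computed as the reaction energy of the methoxy member, -53.5 kcal/mol as that of the methyl member; the two differ by 9.1 kcal/mol, with the methoxy member the lower.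

On paper, the methyl member's reaction forwards and the methoxy member's backwards add up to an exchange, whose energy is the methyl member's reaction energy less the methoxy member's.

Between B3LYP/def2-SVP and B3LYP-D3(BJ)/def2-SVP the shifts in reaction energy are -7.6 kcal/mol for the methoxy member, -7.7 kcal/mol for the methyl member; the difference reads +9.2 kcal/mol at B3LYP/def2-SVP and +9.1 kcal/mol at B3LYP-D3(BJ)/def2-SVP and so changes by 0.1 kcal/mol.

From 390 reactions of this class 590 pairs were formed and counted: one reaction energy shifts by 8.0 kcal/mol and a pair's difference by 0.5 kcal/mol (median sizes); in eight pairs out of ten the difference changes by 0.9 kcal/mol at most; of 477 pairs with a lower member at B3LYP/def2-SVP, that member is still the lower at B3LYP-D3(BJ)/def2-SVP in 439, the other one in none, and the call is too close in 38; this pair was itself counted for the class.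

Given a further pair from this class, the difference at B3LYP/def2-SVP serves as the estimate at B3LYP-D3(BJ)/def2-SVP, to within 0.9 kcal/mol eight times out of ten; in 439 of the 477 ranked pairs the lower member stays the same; a difference changes by 0.5 kcal/mol in the median, a reaction energy on its own shifts by 8.0 kcal/mol: at least twice as much; whether either level is right in itself, these counts do not say.

In this pair the difference changes by 0.1 kcal/mol, within the rule's 0.9 kcal/mol; at B3LYP/def2-SVP as at B3LYP-D3(BJ)/def2-SVP, the lower reaction energy belongs to the methoxy member.

How often such an estimate holds was counted on some computed cases of the class; for further cases it may hold less often.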